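Student: My notes quote "the barrier" for this tetrazole; which number is that?

Tutor: Start from the drawing: `C[Si](C)(C)C[n:3]1[n:4][n:6][c:2](C)[n:9]1>>C[Si](C)(C)C[N-:3][N+:9]#[C:2]C.[N:6]#[N:4]`. A methyl group sits on C2, and a trimethylsilylmethyl group sits on N3 through its methylene carbon. The ring is five-membered, with four nitrogens and one carbon. Two bonds break, C2-N6 and N3-N4. N4 and N6 leave as dinitrogen, and N9 stays bonded to both N3 and C2. As drawn, from left to right, this step is a loss of dinitrogen from a 2,5-disubstituted tetrazole to a nitrile imine.

From these structures alone, what would you guess? The forecaster reasoned that the ring would have to pay for two broken bonds before bond formation repaid the cost. The forecaster assumed that the two substituents would ease the barrier only a little. The forecaster argued that dinitrogen would be a very stable product, but that the nitrile imine would be a high-energy dipole with separated charges. The forecaster concluded that the electronic energy should end above where it started.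

Now to the quantity you asked about. Energies are given in electronic energy at ωB97M-V/def2-TZVP//B3LYP-D3(BJ)/def2-SVP in the gas phase, unless something else is named, and a barrier is counted from the reactant at its lowest located minimum. The calculation gives a barrier of 52.2 kcal/mol in electronic energy above the reactant at its lowest located minimum at ωB97M-V/def2-TZVP//B3LYP-D3(BJ)/def2-SVP in the gas phase. The blind forecast of 42.0 kcal/mol for the barrier in electronic energy above the reactant at its lowest located minimum at ωB97M-V/def2-TZVP//B3LYP-D3(BJ)/def2-SVP in the gas phase came out 10.2 kcal/mol too low.

That is the bottom rung of a ladder, so let us take the other kinds of energy one at a time. First comes a barrier of 48.4 kcal/mol in electronic energy with zero-point energy above the reactant at its lowest located minimum at ωB97M-V/def2-TZVP//B3LYP-D3(BJ)/def2-SVP in the gas phase. The next quantity is the heat taken up at constant pressure on going from the reactant to the saddle point. Next stands a barrier of 49.0 kcal/mol in enthalpy above the reactant at its lowest located minimum at ωB97M-V/def2-TZVP//B3LYP-D3(BJ)/def2-SVP in the gas phase. Then comes a barrier of 47.9 kcal/mol in free energy (harmonic, 1 atm) above the reactant at its lowest located minimum at ωB97M-V/def2-TZVP//B3LYP-D3(BJ)/def2-SVP in the gas phase. A different handling of the low modes brings a barrier of 47.7 kcal/mol in free energy (low modes after Grimme, 1 atm) above the reactant at its lowest located minimum at ωB97M-V/def2-TZVP//B3LYP-D3(BJ)/def2-SVP in the gas phase. Switching the standard state brings a barrier of 47.9 kcal/mol in free energy (harmonic, 1 M) above the reactant at its lowest located minimum at ωB97M-V/def2-TZVP//B3LYP-D3(BJ)/def2-SVP in the gas phase and a barrier of 47.7 kcal/mol in free energy (low modes after Grimme, 1 M) above the reactant at its lowest located minimum at ωB97M-V/def2-TZVP//B3LYP-D3(BJ)/def2-SVP in the gas phase.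

Now keep the structures and change the method. Keeping the structures of the saddle point and of the minima on both sides as B3LYP-D3(BJ)/def2-SVP gave them, the barrier in electronic energy above the reactant at its lowest located minimum in the gas phase is 45.3 kcal/mol at B3LYP-D3(BJ)/def2-SVP, 53.4 kcal/mol at M06-2X/6-31G(d), 51.1 kcal/mol at M06-2X/def2-TZVP and 52.2 kcal/mol at ωB97M-V/def2-TZVP. Two of those levels can be set against the geometry's own. Going from B3LYP-D3(BJ)/def2-SVP to M06-2X/6-31G(d)//B3LYP-D3(BJ)/def2-SVP, in electronic energy in the gas phase, raises the barrier, counted from the reactant at its lowest located minimum, by 8.1 kcal/mol. In the same way, going from B3LYP-D3(BJ)/def2-SVP to M06-2X/def2-TZVP//B3LYP-D3(BJ)/def2-SVP, in electronic energy in the gas phase, raises the barrier, counted from the reactant at its lowest located minimum, by 5.8 kcal/mol.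

The continuum media come last. Going from the gas phase to a conductor-like polarizable continuum model of toluene at B3LYP-D3(BJ)/def2-SVP, in electronic energy, raises the barrier, counted from the reactant at its lowest located minimum, by 1.4 kcal/mol. Likewise, going from the gas phase to the SMD (solvation model based on density) continuum model of toluene at B3LYP-D3(BJ)/def2-SVP, in electronic energy, raises the barrier, counted from the reactant at its lowest located minimum, by 2.1 kcal/mol. Next, going from the gas phase to a conductor-like polarizable continuum model of acetonitrile at B3LYP-D3(BJ)/def2-SVP, in electronic energy, raises the barrier, counted from the reactant at its lowest located minimum, by 2.4 kcal/mol. Lastly, going from the gas phase to the SMD (solvation model based on density) continuum model of acetonitrile at B3LYP-D3(BJ)/def2-SVP, in electronic energy, raises the barrier, counted from the reactant at its lowest located minimum, by 3.3 kcal/mol.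

Where does the step lead? The path ends with a reaction energy in electronic energy between the minima at the two ends of the path at B3LYP-D3(BJ)/def2-SVP in the gas phase that comes to 26.3 kcal/mol. Its end also carries a reaction energy in electronic energy between the minima at the two ends of the path at ωB97M-V/def2-TZVP//B3LYP-D3(BJ)/def2-SVP in the gas phase that comes to 28.0 kcal/mol. Then comes a reaction energy in electronic energy between the separate, relaxed molecules of the two sides at ωB97M-V/def2-TZVP//B3LYP-D3(BJ)/def2-SVP in the gas phase that comes to 29.7 kcal/mol. The blind forecast of 14.0 kcal/mol for the reaction energy in electronic energy between the separate, relaxed molecules of the two sides at ωB97M-V/def2-TZVP//B3LYP-D3(BJ)/def2-SVP in the gas phase came out 15.7 kcal/mol too low.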